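In `Fc1cccc(/[CH:3]=[S+:1]/[O-:6])c1.CS[CH:9]=[CH2:4]>>CS[C@@H:9]1[C@@H:3](c2cccc(F)c2)[S:1][O:6][CH2:4]1`, the bonds C3-C9 and O6-C4 form, and C3-S1 and C9-C4 each drop to a single bond. The step drawn here, read from left to right, is a 1,3-dipolar cycloaddition of a sulfine (a thiocarbonyl oxide) to an alkene. The sulfine `[O-:6]/[S+:1]=[CH:3]/c1cccc(F)c1` has C3 double-bonded to S1, and C3 carries one hydrogen and a phenyl ring with a fluorine in the meta position. S1 bears a positive formal charge and is bonded to O6, which bears a negative formal charge. The alkene `[CH2:4]=[CH:9]SC` is methyl vinyl sulfide. C9 carries one hydrogen and a methylsulfanyl group, bonded through the sulfur of that group, while C4 is the methylene end of the double bond and carries two hydrogens. The two molecules are linked at both ends: C3, the aryl-bearing carbon of the sulfine, meets C9, the sulfur-bearing carbon of the alkene, and O6 meets the methylene carbon C4. O6-S1 is drawn as a single bond on both sides of the reaction. The transition state is exo, and its reacting atoms form a ring of five atoms. The product `CS[C@H:9]1[CH2:4][O:6][S:1][C@@H:3]1c1cccc(F)c1` contains every atom of both reactants and has a new five-membered ring made up of S1, O6, C4, C9 and C3. In that ring, S1 and O6 carry no formal charge, C3 bears the aryl group and one hydrogen, C9 bears the methylsulfanyl group and one hydrogen, and C4 bears two hydrogens. C3 and C9 are stereocentres, each drawn with a defined configuration. Electronic energies in the gas phase, barriers from the separated molecules; both levels on geometries from B3LYP-D3(BJ)/def2-SVP. The barrier of this step: 21.5 kcal/mol at M06-2X/def2-TZVP; 21.5 kcal/mol at ωB97M-V/def2-TZVP; the move, 0.0 kcal/mol. The 423 steps of its class computed alike show +0.3 kcal/mol in the median for that change, eight of ten between -0.3 kcal/mol and +0.8 kcal/mol: this step lies inside that span. Between M06-2X/def2-TZVP and ωB97M-V/def2-TZVP the class's median move is small, +0.3 kcal/mol: on a next step of this class computed alike it is the allowance that counts: 0.6 kcal/mol around the barrier at M06-2X/def2-TZVP with the median added, as in eight of ten or more of these steps. This step's own sum, 21.8 kcal/mol, misses its barrier at ωB97M-V/def2-TZVP by 0.3 kcal/mol: within the allowance.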